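From `O=[C:6]=[C:8](F)F.Clc1ccccc1C[C:5]#[CH:4]>>O=[C:6]1[C:8](F)(F)[C:5](Cc2ccccc2Cl)=[CH:4]1` I read off the bonds. C8-C5 forms, and C6-C4 forms. C8-C6 drops to a single bond. C4-C5 is triple on the left and double on the right. The product is a four-membered ring. The step drawn here, read from left to right, is a [2+2] cycloaddition of a ketene with an alkyne to a cyclobutenone. Partner A is `O=[C:6]=[C:8](F)F`, which bears C6 and C8, and partner B is `[CH:4]#[C:5]Cc1ccccc1Cl`, which bears C4 and C5.

Now I look at what sits on the reacting atoms. C8 carries two fluorines. C6 carries the oxygen. C5 carries a methylene group, and that group carries the chlorinated benzene ring. C4 carries one hydrogen. I write my questions down and answer them in turn. Do C8-C5 and C6-C4 grow in step, or does one move first? Which partner gives electrons? What does it cost to bend each partner into shape? How high is the barrier, and where does the step end?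

I start with geometry. The saddle point has lengths of 2.77 Å for C8-C5 and 1.95 Å for C6-C4 at the transition state. Next I want to know how far each bond has come. I fix my terms: the charges are IAO charges and the bond orders are of Wiberg's kind, in the IAO basis, at B3LYP-D3(BJ)/def2-SVP. The new bonds stand at C6-C4 with a bond order of 0.36 at the transition state and C8-C5 with a bond order of 0.08. The two drawn multiple bonds stand at C8-C6 with a bond order of 1.48 and C4-C5 with a bond order of 2.47. In terms of progress, C6-C4 has made 35% of its change in bond order, and C8-C5 has made 8% of its change in bond order. Along the path C6-C4 changes before C8-C5. The path runs in two stages through a single transition state, with no minimum between them. I place the structure on the path too: the saddle point is early.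

Now the electrons. I compare the two orbital pairings. The gap from the HOMO of partner A to the LUMO of partner B at B3LYP-D3(BJ)/def2-SVP, 5.9 eV, is larger than the gap from the HOMO of partner B to the LUMO of partner A at B3LYP-D3(BJ)/def2-SVP, 4.0 eV. Then I follow the charge itself. Partner B has given up 0.23 e of charge at the transition state, and partner A has taken up 0.23 e of charge at the transition state. I check C6, with a charge of 0.34 e on C6 at the reactant end of the path and a charge of 0.27 e on C6 at the transition state.

Energies come next. For these, unless something else is named, barriers are counted from the separated molecules and given in electronic energy, in the gas phase, at ωB97M-V/def2-TZVP//B3LYP-D3(BJ)/def2-SVP. What does the bending cost? Partner A needs 14.5 kcal/mol of electronic energy to distort partner A into its transition-state shape at B3LYP-D3(BJ)/def2-SVP in the gas phase. Partner B needs 4.0 kcal/mol of electronic energy to distort partner B into its transition-state shape at B3LYP-D3(BJ)/def2-SVP in the gas phase. Once bent, the two meet with an electronic interaction energy of -16.8 kcal/mol between the two distorted partners at the transition state at B3LYP-D3(BJ)/def2-SVP in the gas phase.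

Now the height of the step. The calculation gives a 6.4 kcal/mol barrier at ωB97M-V/def2-TZVP//B3LYP-D3(BJ)/def2-SVP in the gas phase, in electronic energy, above the separated molecules. Last, I ask where the step ends. The ring closes with a -74.7 kcal/mol reaction energy at ωB97M-V/def2-TZVP//B3LYP-D3(BJ)/def2-SVP in the gas phase, in electronic energy, between the separate, relaxed molecules of the two sides.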